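How do this nitrile oxide and this imine join, and how high is the barrier between them?

Let us start with the ring of five reacting atoms at the saddle point, where all the bond changes take place, and with the reaction that passes through it: `Br[C:6]#[N+:2][O-:9].C/[CH:4]=[N:1]/c1ccccc1>>C[C@@H:4]1[O:9][N:2]=[C:6](Br)[N:1]1c1ccccc1`.

As drawn, from left to right, this step is a 1,3-dipolar cycloaddition of a nitrile oxide to an imine.

Take the nitrile oxide `Br[C:6]#[N+:2][O-:9]` from one end to the other. Its carbon, C6, bears a bromine atom and is joined to N2 by a triple bond. N2 carries a formal positive charge and is joined by a single bond to O9, which carries a formal negative charge. Three atoms of this molecule react, C6, N2 and O9, and the bromine stays on C6.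

The imine `C/[CH:4]=[N:1]/c1ccccc1` brings the other two atoms. C4 bears a methyl group and a hydrogen and is joined by a double bond to N1. N1 bears a phenyl ring, and the drawing places the methyl group and the phenyl ring on opposite sides of that double bond.

Now read across the arrow. Two bonds form: C6-N1 joins the carbon of the nitrile oxide to the nitrogen of the imine, and O9-C4 joins the oxygen of the nitrile oxide to the carbon of the imine. C6-N2 is a triple bond on the left and a double bond on the right. N1-C4 drops to a single bond. O9-N2 is drawn as a single bond on both sides, and the formal charges on N2 and O9 are absent on the right.

The product `C[C@@H:4]1[O:9][N:2]=[C:6](Br)[N:1]1c1ccccc1` is a neutral ring closed by the two new bonds: C6 now bears the bromine and a double bond to N2, N1 keeps the phenyl ring on three single bonds, and C4, with its methyl group and hydrogen, is a stereocentre drawn in one configuration.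

Both barriers count from the separated molecules, at B3LYP-D3(BJ)/def2-SVP, with geometries and harmonic frequencies of that level, as ideal gases at 298.15 K and 1 atm each; in this class two molecules meet at the saddle point. Added here are the changes in zero-point energy and thermal enthalpy and the entropy term, which is minus the temperature times the change in entropy. A correction of +12.9 kcal/mol leads from 2.9 kcal/mol in electronic energy to 15.8 kcal/mol in free energy. The entropy term alone comes to +12.9 kcal/mol: at the saddle point two molecules move as one unit, and free motion has turned into vibration. Four in five of 57 counted reactions of the class show a correction from +11.7 kcal/mol to +14.5 kcal/mol, median +13.4 kcal/mol; here it lies inside that range. Adding 13.4 kcal/mol to the electronic barrier of each of these reactions gave the one in free energy to within 1.7 kcal/mol in at least four cases in five: the margin to keep. 2.9 kcal/mol plus 13.4 kcal/mol makes 16.3 kcal/mol; computed: 15.8 kcal/mol; the gap, 0.5 kcal/mol, lies inside the margin.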